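`COCC[N+:6]([B-:4](F)(F)[CH2:9][CH:3]=[CH2:1])=[CH2:7]>>COCC[N:6]([B:4](F)F)[CH2:7][CH2:1][CH:3]=[CH2:9]`

`Fc1cccc(C[N+:6]([B-:4](F)(F)[CH2:9][CH:3]=[CH2:1])=[CH2:7])c1>>Fc1cccc(C[N:6]([B:4](F)F)[CH2:7][CH2:1][CH:3]=[CH2:9])c1`

As drawn, from left to right, either reaction is a transfer of the allyl group from boron to the imine carbon within the adduct of an allylborane with an imine, over a ring of six, giving an aminoborane.

One group separates the two reactions: the methylene carbon on N6 carries a methoxymethyl group in the methoxymethyl member and a 3-fluorophenyl group in the 3-fluorophenyl member. In the methoxymethyl group, a methylene carbon carries an oxygen that bears a methyl group. In the 3-fluorophenyl group, a benzene ring has its fluorine atom two ring positions from the carbon joined to the methylene. Each reactant is an adduct with a positive formal charge on N6 and a negative one on B4. N6 is doubly bonded to the terminal methylene carbon C7. B4 is bonded to N6, to two fluorine atoms and to the allyl group through C9. The allyl group runs from C9 through C3 to the terminal carbon C1, with its double bond between C3 and C1. The atoms C1, C3, C9, B4, N6 and C7 make up the ring of the transfer. In both reactions C1-C7 forms and C9-B4 breaks. C1-C3 drops to a single bond, C3-C9 rises to a double bond, and N6-C7 drops to a single bond. The changed group stands outside this ring, one carbon away from N6; none of its atoms gains or loses a bond, and neither does the methylene carbon linking it to N6. Each product is an uncharged aminoborane: N6 bears that methylene carbon, B4 with its two fluorine atoms, and C7, which opens a chain through C1 and C3 to C9, with a terminal double bond between C3 and C9.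

Either member's barrier starts from the reactant at its lowest located minimum; no lower barrier is named where the two lie within 1.0 kcal/mol; the energies at both levels rest on the geometries optimised at B3LYP-D3(BJ)/def2-SVP; the barriers are given in electronic energy, in the gas phase. For the methoxymethyl member the barrier at B3LYP/def2-SVP is 7.3 kcal/mol, for the 3-fluorophenyl member it is 6.1 kcal/mol; the 3-fluorophenyl member's is the lower by 1.2 kcal/mol. At B3LYP-D3(BJ)/def2-SVP one finds a barrier of 5.9 kcal/mol for the methoxymethyl member and of 5.1 kcal/mol for the 3-fluorophenyl member; the gap, 0.8 kcal/mol, is too close to call. The barriers move by -1.4 kcal/mol for the methoxymethyl member and by -1.0 kcal/mol for the 3-fluorophenyl member between B3LYP/def2-SVP and B3LYP-D3(BJ)/def2-SVP; taken as the 3-fluorophenyl member's barrier less the methoxymethyl member's, the gap is -1.2 kcal/mol at B3LYP/def2-SVP and -0.8 kcal/mol at B3LYP-D3(BJ)/def2-SVP, a move of 0.4 kcal/mol. Taking the counted pairs of the class together, 101 pairs of 97 reactions, a gap moves by 0.3 kcal/mol in the median where a barrier moves by 1.5 kcal/mol (sizes alone), and by 1.1 kcal/mol or less in eight pairs of ten; the order that is called at B3LYP/def2-SVP, in 73 pairs, stands at B3LYP-D3(BJ)/def2-SVP in 64, is turned round in none and is too close to call in 9; the count takes in this pair too. With a further pair of the class in view, the gap at B3LYP/def2-SVP stands for the gap at B3LYP-D3(BJ)/def2-SVP, give or take 1.1 kcal/mol in eight cases of ten; a single barrier is another matter: its median move, 1.5 kcal/mol, is at least twice the gap's, 0.3 kcal/mol; what is counted is what the change of level does to a pair's gap, not the error of either level. For this pair the gap's move is 0.4 kcal/mol: within the 1.1 kcal/mol that covers eight cases of ten; the 3-fluorophenyl member has the lower barrier at B3LYP/def2-SVP; at B3LYP-D3(BJ)/def2-SVP the two are too close to call.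

How often such an estimate holds was counted on some computed cases of the class; for further cases it may hold less often.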